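Which bonds change in `N#C/[CH:3]=[CH:9]\[CH:8]=[CH2:4].N#C[C:1]#[CH:7]>>N#C[C@H:3]1[CH:9]=[CH:8][CH2:4][CH:7]=[C:1]1C#N`, what stands at the reacting atoms, and what does the barrier of this step come to in two kinds of calculation?

Two bonds have to be made, C4-C7 and C3-C1; none has to be broken outright, and four bonds change their order: C8-C9, C4-C8, C9-C3 and C7-C1. As drawn, from left to right, this step is a Diels-Alder reaction with an alkyne as the dienophile.

The diene is `[CH2:4]=[CH:8]/[CH:9]=[CH:3]\C#N`, an open chain of four carbons, C3, C9, C8 and C4 in that order, with the double bonds C9-C3 and C4-C8 joined through the single bond C8-C9. C4 is an unsubstituted methylene end. C3, the other end, carries one hydrogen and a cyano group, and the double bond C9-C3 is drawn with the cyano group and C8 on the same side. C9 and C8 carry one hydrogen each. The alkyne is `[CH:7]#[C:1]C#N`, with the triple bond C7-C1. C7 is the terminal carbon and carries one hydrogen; C1 carries the second cyano group. The labels fix the pairing: the methylene end C4 bonds to the hydrogen-bearing C7, and the cyano-bearing C3 bonds to the cyano-bearing C1. At the saddle point the reacting atoms form a ring of six atoms.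

In the product `N#C[C:1]1=[CH:7][CH2:4][CH:8]=[CH:9][C@@H:3]1C#N`, C4-C7 and C3-C1 close a six-membered carbocycle. C8-C9 rises to a double bond, C4-C8 and C9-C3 each drop to a single bond, and C7-C1 is a double bond. C4 is now a ring methylene group, C3 is a stereocentre bearing hydrogen and its cyano group, and C1 keeps its cyano group on the ring double bond.

Geometries from B3LYP-D3(BJ)/def2-SVP; on them electronic energies in the gas phase, barriers from the separated molecules. -8.1 kcal/mol: by so much this step's barrier moves from B3LYP/def2-SVP, 25.4 kcal/mol, to B3LYP-D3(BJ)/def2-SVP, 17.3 kcal/mol. In its class, 78 steps computed alike, the same change comes to -8.5 kcal/mol in the median and to between -9.8 kcal/mol and -7.3 kcal/mol in eight of ten: this step lies inside that span. In eight of ten or more of these steps the class's median, added to the barrier at B3LYP/def2-SVP, gave the barrier at B3LYP-D3(BJ)/def2-SVP to within 1.3 kcal/mol: on a next step of the class computed alike allow for that much. Tried on this step: 16.9 kcal/mol expected, 17.3 kcal/mol found at B3LYP-D3(BJ)/def2-SVP: off by 0.4 kcal/mol, inside the allowance.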